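In `C[CH2:5][OH:9].C/[N:1]=[CH:7]/c1ccoc1>>C[CH:5]=[O:9].C[NH:1][CH2:7]c1ccoc1`, the bonds H5-C5 and O9-H9 have to break and the bonds H5-C7 and H9-N1 have to form, which carries one hydrogen from carbon to carbon and one from oxygen to nitrogen, between two neutral molecules. The molecule that gives up both hydrogens is ethanol. Its carbinol carbon C5 carries a methyl group, O9, H5 and a further hydrogen, and O9 carries H9. The molecule that takes them up is an imine with a double bond between C7 and N1. N1 bears a methyl group. C7 bears one hydrogen and a furan ring, a five-membered ring with one oxygen atom, joined through the ring carbon next but one to that oxygen. C5-O9 rises to a double bond, and the first product is acetaldehyde, with C5 now an aldehyde carbon. C7-N1 drops to a single bond, and the second product is a secondary amine, in which N1 now bears the former H9 and C7 now bears the former H5 as its second hydrogen.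

The numbers of 54 reactions of our own computing, each, as drawn, an uncatalysed transfer of two hydrogens from an alcohol to an imine, stand together on a card (a summary in numbers, counted over reactions of one class) of this reaction's class; these reactions all pair an alkanol, a primary alcohol, or a secondary alcohol with a methyl group on the carbinol carbon, with an imine of formaldehyde, an N-methyl aldimine of another aldehyde or an imine of acetone; in all they have 7 to 11 non-hydrogen atoms. Measured from the separated molecules, every barrier here is an electronic energy at ωB97M-V/def2-TZVP//B3LYP-D3(BJ)/def2-SVP in the gas phase. The card's barriers have a median of 29.4 kcal/mol; eight of ten lie between 28.1 kcal/mol and 31.3 kcal/mol. As an estimate for a member left out, the median of the others has a mean absolute error of 1.0 kcal/mol; for 85% of the members it lies within two kcal/mol. Estimated from the other members alone, this reaction's barrier is 29.4 kcal/mol. This reaction's own calculation finds a barrier of 30.1 kcal/mol. Held against the range that eight in ten of the card's barriers fill, this barrier lies inside it. The estimate came out 0.7 kcal/mol too low, a miss smaller than the card's mean error of 1.0 kcal/mol. At the saddle point, for H5-C7 the card's middle eight tenths run from 1.51 Å to 1.54 Å, the card's estimate is 1.53 Å, the calculated length 1.54 Å; for H9-N1 the card's middle eight tenths run from 1.10 Å to 1.16 Å, the card's estimate is 1.14 Å, the calculated length 1.12 Å; for H5-C5 the card's middle eight tenths run from 1.26 Å to 1.29 Å, the card's estimate is 1.28 Å, the calculated length 1.28 Å; for O9-H9 the card's middle eight tenths run from 1.32 Å to 1.47 Å, the card's estimate is 1.37 Å, the calculated length 1.43 Å.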